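`CO[C:3](C)=[C:6]=O.CC(F)=[C:1]=[O:4]`

Which bonds have to be made and which broken among C3, C6, C1 and O4 in `CO[C:3](C)=[C:6]=O.CC(F)=[C:1]=[O:4]>>CO[C@:3]1(C)[C:6](=O)[O:4]/[C:1]1=C(\C)F`?

The step drawn here, read from left to right, is a [2+2] cycloaddition of two ketenes to a 4-alkylidene beta-lactone (the diketene type).

What does each molecule bring to the step? In the left-hand ketene, C3 is the substituted end: it bears a methoxy group and a methyl group and is double-bonded to C6. C6 is the central carbon, double-bonded in turn to an oxygen atom that carries no label. In the right-hand ketene, C1 is the central carbon. It is double-bonded to O4 on one side and, on the other, to an unlabelled carbon that bears a methyl group and a fluorine atom.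

Which bonds are new? Two bonds form. C3-C1 joins the substituted end of the left-hand ketene to the central carbon of the right-hand one. C6-O4 joins the central carbon of the left-hand ketene to the oxygen of the right-hand one.

What becomes of the old bonds between these atoms? C3-C6 drops to a single bond, and C1-O4 drops to a single bond. Both pairs of atoms stay joined, so no connection is broken outright.

What does the product contain that the ketenes lack? A four-membered ring runs through C3, C6, O4 and C1. C3 is now a stereocentre, bearing its methoxy and methyl groups and two ring bonds. C6 is the ring's carbonyl carbon, O4 is the ring oxygen, and C1 keeps its double bond to the carbon with the methyl group and the fluorine atom.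

Counted from the separated molecules: electronic energies, gas phase, geometries from B3LYP-D3(BJ)/def2-SVP throughout. This step's barrier is 2.5 kcal/mol at B3LYP-D3(BJ)/def2-SVP and 6.8 kcal/mol at ωB97M-V/def2-TZVP: it moves by +4.3 kcal/mol. That move has a median of +2.4 kcal/mol in its class (266 steps computed alike) and runs from +0.7 kcal/mol to +3.4 kcal/mol in eight of ten: this step lies over the upper end of that span. What to allow for on a next step of this class computed alike: 1.7 kcal/mol around the barrier at B3LYP-D3(BJ)/def2-SVP with the class's median added, as in eight of ten or more of these steps. For this step the sum did not come within the allowance: 4.9 kcal/mol, 1.9 kcal/mol from its barrier at ωB97M-V/def2-TZVP.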